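`CO[C:5](=[CH2:2])[CH2:1][O:6][C:7](OC)=[S:9]`

Methoxy groups sit on C5 and on C7 in `CO[C:5](=[CH2:2])[CH2:1][O:6][C:7](OC)=[S:9]>>CO[C:5]([CH2:2][S:9][C:7](OC)=[O:6])=[CH2:1]`. As drawn, from left to right, this step is a [3,3] rearrangement of an O-allylic thiono compound to the S-allylic thiolo compound, drawn as one step. The reactant `[CH2:2]=[C:5]([CH2:1][O:6][C:7](=[S:9])OC)OC` holds a chain of six reacting atoms, in the order C2, C5, C1, O6, C7, S9. C2 is a methylene carbon at one end, doubly bonded to C5, and C5 bears its methoxy group and a single bond to the methylene carbon C1. C1 is bonded to O6, O6 to C7, and C7 bears its methoxy group and a double bond to the thiono sulfur S9. In the product `[CH2:1]=[C:5]([CH2:2][S:9][C:7](=[O:6])OC)OC`, S9 stands between C2 and C7, O6 is a carbonyl oxygen on C7, and C1 is a methylene end on C5. The new bond on the product side is S9-C2, which joins the two ends of the chain. O6-C1, a carbon-oxygen bond in the middle of the chain, is gone. C5-C2 drops to a single bond and C1-C5 rises to a double bond. S9-C7 drops to a single bond and C7-O6 rises to a double bond. Each reaction energy is taken between the reactant and the product, each at its lowest located minimum; electronic energies in the gas phase are used throughout; the two levels differ in how the energy is computed, not in the structures: the geometries are those of B3LYP-D3(BJ)/def2-SVP. This step's reaction energy is -15.4 kcal/mol at B3LYP-D3(BJ)/def2-SVP and -17.6 kcal/mol at B3LYP-D3(BJ)/def2-TZVP: a shift of -2.2 kcal/mol. Among the 367 steps counted for this class, the median shift is -2.3 kcal/mol, with eight of ten between -2.7 kcal/mol and -1.8 kcal/mol; this step, one of those counted, lies inside that span. On a further step of the class, take 2.3 kcal/mol off its reaction energy at B3LYP-D3(BJ)/def2-SVP to estimate the one at B3LYP-D3(BJ)/def2-TZVP, give or take 0.5 kcal/mol, that span's farthest reach from its median; the margin is on the shift between the two levels alone, not on how accurate either level is. This step by the rule: -15.4 kcal/mol less 2.3 kcal/mol comes to -17.7 kcal/mol; the value computed at B3LYP-D3(BJ)/def2-TZVP is -17.6 kcal/mol, 0.1 kcal/mol away, inside the margin; without the median shift the two values lie 2.2 kcal/mol apart.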